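How much of the new ring is there by the time this step reaches its transition state? Start with the reaction as drawn: `C[N+:4](=[CH2:1])[CH2-:5].COC[N:9]=[CH2:6]>>COC[N:9]1[CH2:5][N:4](C)[CH2:1][CH2:6]1`. As drawn, from left to right, this step is a 1,3-dipolar cycloaddition of an azomethine ylide to an imine. Partner A is `[CH2:1]=[N+:4]([CH2-:5])C`, which bears C1, N4 and C5, and partner B is `[CH2:6]=[N:9]COC`, which bears C6 and N9.

Now read the drawing with me. In partner A, C1 is doubly bonded to N4, which carries the formal positive charge and a methyl group, while C5 carries the formal negative charge. In partner B, C6 is doubly bonded to N9, and N9 bears the methoxymethyl group. What has to happen? Two bonds form, C1-C6 and C5-N9, and C1-N4 and C6-N9 each drop to a single bond. The product is a ring of five atoms: N9, C5, N4, C1 and C6.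

Now go to the transition state, a structure with a single imaginary frequency of 188i cm-1. How far apart are the reacting atoms there? You find 2.35 Å for C1-C6 and 2.59 Å for C5-N9 at the transition state. In the finished ring, you meet C1-C6 measuring 1.55 Å at the product end of the path and C5-N9 measuring 1.47 Å. So how far has each bond come? By bond order is meant the Wiberg bond order in the IAO basis, at B3LYP-D3(BJ)/def2-SVP. C1-C6 has made 25% of its change in bond order at the transition state, and C5-N9 has made 15% of its change in bond order. And the bonds that lose order? The saddle point carries C1-N4 with a bond order of 1.29, C6-N9 with a bond order of 1.69 and N4-C5 with a bond order of 1.43. Where does that place the structure along the path? On average the two forming bonds stand at 20% of their change in bond order, and the transition state is early.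

Which pair of frontier orbitals stands closer in energy? The gap from the HOMO of partner A to the LUMO of partner B at B3LYP-D3(BJ)/def2-SVP, 3.6 eV, is smaller than the gap from the HOMO of partner B to the LUMO of partner A at B3LYP-D3(BJ)/def2-SVP, 6.9 eV.

Now for the energies. Here the level is ωB97M-V/def2-TZVP//B3LYP-D3(BJ)/def2-SVP in the gas phase, energies are told in electronic energy and a barrier is measured from the complex of the two partners, save where something else is named. What does it cost to bend each partner into shape? The electronic distortion energy of partner A at B3LYP-D3(BJ)/def2-SVP in the gas phase, 4.6 kcal/mol, is smaller than that of partner B, 6.5 kcal/mol. And what do the bent partners get back from each other? The calculation finds an electronic interaction energy of -16.1 kcal/mol between the two distorted partners at the transition state at B3LYP-D3(BJ)/def2-SVP in the gas phase. How high is the barrier, then? For the climb, you have a 2.3 kcal/mol barrier at ωB97M-V/def2-TZVP//B3LYP-D3(BJ)/def2-SVP in the gas phase, in electronic energy, above the complex of the two partners. Where does the step end? The path closes with a -60.3 kcal/mol reaction energy at ωB97M-V/def2-TZVP//B3LYP-D3(BJ)/def2-SVP in the gas phase, in electronic energy, between the minima at the two ends of the path.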